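Both paths start from the same two molecules, the diene `Fc1ccc(/[CH:4]=[CH:2]/[CH:6]=[CH2:3])cc1` and the alkyne `C[C:1]#[C:8]C#N`. Along the diene chain the carbons run C4, C2, C6, C3: C4 carries the fluorophenyl group and C3 is the methylene end. In the alkyne, C1 carries the methyl group and C8 the cyano group. Whichever way the pair combines, each diene end takes one new bond to an alkyne carbon and a six-membered ring closes. In that ring C6-C2 rises to a double bond, while C3-C6 and C2-C4 drop to single bonds. C1-C8, drawn triple in the alkyne, is drawn double in the ring. All of this belongs to both paths. The fork lies in the pairing of the ends: which alkyne carbon meets which end of the diene?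

The ortho path is drawn as `Fc1ccc(/[CH:4]=[CH:2]/[CH:6]=[CH2:3])cc1.C[C:1]#[C:8]C#N>>C[C:1]1=[C:8](C#N)[C@H:4](c2ccc(F)cc2)[CH:2]=[CH:6][CH2:3]1`. Here C3-C1 forms and C4-C8 forms, so the carbon with the cyano group ends up bonded to the carbon with the fluorophenyl group. The meta path is drawn as `Fc1ccc(/[CH:4]=[CH:2]/[CH:6]=[CH2:3])cc1.C[C:1]#[C:8]C#N>>C[C:1]1=[C:8](C#N)[CH2:3][CH:6]=[CH:2][C@@H:4]1c1ccc(F)cc1`. Here C3-C8 forms and C4-C1 forms, so the carbon with the methyl group ends up bonded to the carbon with the fluorophenyl group, and the carbon with the cyano group is bonded to the ring methylene. The two products carry the same three groups, placed differently around the ring.

In what follows, by bond order is meant the Wiberg bond order in the IAO basis, by charge the IAO charge, at B3LYP-D3(BJ)/def2-SVP. Several questions are open. How far has each new bond come at its transition state? How high is each barrier? What energy separates each product from the starting pair? What charges do the reacting carbons carry on each path?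

At the ortho transition state the reacting atoms form a ring of six atoms. C3-C1 has made 41% of its change in bond order at the ortho transition state, and C4-C8 has made 16% of its change in bond order. The meta transition state also has a ring of six reacting atoms, with the partners of C3 and C4 exchanged. C3-C8 has made 31% of its change in bond order at the meta transition state, and C4-C1 has made 27% of its change in bond order.

To set the two saddle points side by side in energy, note that energies are given in electronic energy at ωB97M-V/def2-TZVP//B3LYP-D3(BJ)/def2-SVP in the gas phase and a barrier is counted from the separated molecules, unless something else is named. For the two paths, the barrier in electronic energy above the separated molecules at ωB97M-V/def2-TZVP//B3LYP-D3(BJ)/def2-SVP in the gas phase on the meta path, 21.7 kcal/mol, and that on the ortho path, 22.4 kcal/mol, are about the same. Expressed as a gap, the barrier in electronic energy above the separated molecules at ωB97M-V/def2-TZVP//B3LYP-D3(BJ)/def2-SVP in the gas phase of the ortho path and that of the meta path lie 0.7 kcal/mol apart, which counts as about the same. On the fork itself, the meta path and the ortho path lie too close to name a winner.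

At the end of each path stands the ring, `CC1=C(C#N)[C@H](c2ccc(F)cc2)C=CC1` on the ortho path and `CC1=C(C#N)CC=C[C@@H]1c1ccc(F)cc1` on the meta path. For these two products, the reaction energy in electronic energy between the separate, relaxed molecules of the two sides at ωB97M-V/def2-TZVP//B3LYP-D3(BJ)/def2-SVP in the gas phase on the meta path, -61.1 kcal/mol, and that on the ortho path, -61.0 kcal/mol, are about the same.

The two transition states can now be examined one question at a time. Where do they lie on the way from the starting pair to the ring? The transition state is early in both paths. Which new bond has come further on each path? C3-C1 is further along than C4-C8 at the ortho transition state, and C3-C8 and C4-C1 are about equally far along at the meta transition state.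

What charge does the carbon with the fluorophenyl group carry at each transition state? The charge on C4 at the ortho transition state, -0.09 e, is more positive than that at the meta transition state, -0.12 e. The methylene end of the diene shows a charge of -0.26 e on C3 at the ortho transition state, beside a charge of -0.24 e on C3 at the meta transition state. The alkyne carbon with the methyl group shows a charge of 0.03 e on C1 at the ortho transition state, beside a charge of 0.02 e on C1 at the meta transition state. The alkyne carbon with the cyano group shows a charge of -0.13 e on C8 at the ortho transition state, beside a charge of -0.11 e on C8 at the meta transition state.

For the method that supplied the geometries, the barrier in electronic energy above the separated molecules at B3LYP-D3(BJ)/def2-SVP in the gas phase on the ortho path, 14.9 kcal/mol, is lower than that on the meta path, 17.0 kcal/mol.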